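`C/[N:5]=[C:2](C(F)F)/[CH:4]=[C:9](/C)[O:3][C:1](C)=O`

A methyl group stands on N5, a difluoromethyl group on C2, a single hydrogen on C4 and a methyl group on C9, while O3 bears an acetyl group whose carbonyl carbon is C1. Drawn with its labels, the reaction is `C/[N:5]=[C:2](C(F)F)/[CH:4]=[C:9](/C)[O:3][C:1](C)=O>>C[N:5](/[C:2](C(F)F)=[CH:4]\[C:9](C)=[O:3])[C:1](C)=O`. Written plainly, the reactant is `C/N=C(/C=C(/C)OC(C)=O)C(F)F` and the product is `CC(=O)/C=C(/C(F)F)N(C)C(C)=O`; one molecule gives one molecule, and the two are isomers.

The step drawn here, read from left to right, is a 1,5-shift of an acyl group from oxygen to nitrogen.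

How are the reacting atoms linked at the start? They form an open chain: N5 is doubly bonded to C2, C2 singly to C4, C4 doubly to C9, C9 singly to O3, and O3 singly to C1. Three carbons, C2, C4 and C9, stand between N5 and O3. Neither molecule holds a ring.

Which bonds are made and lost at C1? N5-C1 forms and O3-C1 breaks. C1 keeps its methyl group and its doubly bonded oxygen, and exchanges one neighbour for another.

What becomes of the chain between those two atoms? C2-C4 rises to a double bond and C9-O3 rises to a double bond. N5-C2 drops to a single bond and C4-C9 drops to a single bond.

What is new in the product? N5 now bears three carbons: that of its methyl group, C2 and C1. It is the nitrogen of an amide. O3 is now a ketone oxygen on C9, and the new carbon-carbon double bond joins C2 to C4.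

Counted from the reactant at its lowest located minimum: electronic energies, gas phase, geometries from B3LYP-D3(BJ)/def2-SVP throughout.

At B3LYP-D3(BJ)/def2-SVP this step's barrier is 7.1 kcal/mol, at B3LYP-D3(BJ)/def2-TZVP 8.0 kcal/mol: a move by +0.9 kcal/mol.

That move has a median of +1.7 kcal/mol in its class (64 steps computed alike) and runs from +0.7 kcal/mol to +2.5 kcal/mol in eight of ten: this step lies inside that span.

What to allow for on a next step of this class computed alike: 1.0 kcal/mol around the barrier at B3LYP-D3(BJ)/def2-SVP with the class's median added, as in eight of ten or more of these steps.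

For this step too the sum came within the allowance: 8.8 kcal/mol, 0.8 kcal/mol from its barrier at B3LYP-D3(BJ)/def2-TZVP.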